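`CC(C)O/[CH:5]=[CH:8]/[CH2:6][O:4][CH:1]=[CH2:2]`

Six atoms make up the ring in which the bonds change: going round it, they are C2, C1, O4, C6, C8 and C5, and at the transition state this ring has the shape of a boat. The reactant `[CH2:2]=[CH:1][O:4][CH2:6]/[CH:8]=[CH:5]/OC(C)C` is an open-chain molecule with two ether oxygens. O4 carries two carbon groups. On one side stands a vinyl group, with C1 bound to the oxygen and C2 as its unsubstituted methylene end. On the other side stands the methylene carbon C6, which is bound to C8. C8 is joined to C5 by a double bond, drawn with C6 and the isopropoxy oxygen trans to each other. The isopropoxy group sits on C5, outside the ring, and none of its bonds changes. C1, C5 and C8 each carry one hydrogen; C2 and C6 each carry two.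

In the reaction, C2-C5 forms and O4-C6 breaks. In the same step, C1-O4 rises to a double bond, C6-C8 rises to a double bond, C2-C1 drops to a single bond and C8-C5 drops to a single bond.

The product `[CH2:6]=[CH:8][C@@H:5]([CH2:2][CH:1]=[O:4])OC(C)C` is an open-chain aldehyde with one ether oxygen. C1 is the aldehyde carbon and O4 its carbonyl oxygen. C2 is a methylene group between C1 and C5. C8 and C6 now make up a vinyl group on C5, with C6 as its unsubstituted end. The isopropoxy group stays on C5, which bears four different groups: the hydrogen, the isopropoxy group, the vinyl group and the methylene group leading to the aldehyde. The reactant has no stereocentre; C5 is one in the product, which is drawn as a single enantiomer.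

As drawn, this reaction is a Claisen-type [3,3]-sigmatropic rearrangement of an allyl vinyl or allyl aryl ether, sulfide or amine; a card of that class is counted over 54 such reactions that we have computed ourselves, each with a path that joins its two ends; all of them are computed here along the path that passes through a boat-shaped saddle point, start from a 6-substituted allyl vinyl ether, and vary in the (E) group on the end carbon of the allyl part. Energies are electronic energies at ωB97M-V/def2-TZVP//B3LYP-D3(BJ)/def2-SVP in the gas phase; a barrier counts from the minimum at the reactant end of the path. The card's barriers have a median of 37.1 kcal/mol; eight of ten lie between 35.6 kcal/mol and 38.0 kcal/mol. As an estimate for a member left out, the median of the others has a mean absolute error of 0.7 kcal/mol; for 93% of the members it lies within two kcal/mol. This reaction's own estimate, made without it, is 37.1 kcal/mol. The barrier from the calculation itself is 35.0 kcal/mol. That lies under the lower end of the span of the card's middle eight tenths. The estimate came out 2.1 kcal/mol too high, a miss larger than the card's mean error of 0.7 kcal/mol. At the saddle point, C2-C5 measures 2.40 Å to 2.48 Å in eight of ten of the card's reactions, 2.45 Å by the card's estimate and 2.46 Å in the calculation; O4-C6 measures 1.98 Å to 2.08 Å in eight of ten of the card's reactions, 2.03 Å by the card's estimate and 2.11 Å in the calculation. By how far its bonds have changed, this is a central transition state.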